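`CC1=[CH:2][O:7][C:1](N)=[CH:6]C1`

An amino group sits on C1, next to the ring oxygen O7, and a methyl group sits on the ring carbon next to C2: `CC1=[CH:2][O:7][C:1](N)=[CH:6]C1>>CC1=[CH:2][CH:6]([C:1](N)=[O:7])C1`. Sorted by what happens to the bonds, this step stands with steps that start from one molecule, from a public data set, recomputed alike, in which likewise a carbon-carbon bond forms, a carbon-oxygen bond breaks, a carbon-oxygen single bond becomes a double bond and a carbon-carbon double bond becomes a single bond. For the class it counts which bonds change and which of them share an atom, nothing else in the molecule; no member has more than 10 non-hydrogen atoms. The reactant is a six-membered ring with one oxygen in it, O7, and two carbon-carbon double bonds. O7 links C1 and C2. C1 is double-bonded to C6, and C2 is double-bonded to the methyl-bearing carbon. C2 and C6 each bear one hydrogen, and C6 has the ring methylene as its other neighbour. C1 therefore bears oxygen and nitrogen on one carbon of a double bond. Going round the ring, C2 and C6 stand opposite each other, with two ring atoms between them on either side. In this step C2-C6 forms across the ring. C2-O7 breaks, leaving O7 on C1 alone. C1-O7 rises to a double bond and C1-C6 drops to a single bond. At the saddle point the reacting atoms C1, O7, C2 and C6 form a ring of four atoms. New in the product is a cyclobutene ring closed by C2-C6; C6 now bears a primary amide group, built from C1, O7 and the nitrogen. Geometries from B3LYP-D3(BJ)/def2-SVP; on them electronic energies in the gas phase, barriers from the minimum at the reactant end of the path. This step's barrier reads 83.0 kcal/mol at M06-2X/def2-TZVP and 78.3 kcal/mol at ωB97M-V/def2-TZVP, a move by -4.7 kcal/mol. For that change the class's median is -3.0 kcal/mol over 82 steps computed alike; eight of ten lie between -3.8 kcal/mol and -1.1 kcal/mol; this step lies under the lower end of that span. To estimate the barrier at ωB97M-V/def2-TZVP of a next step computed alike, take its barrier at M06-2X/def2-TZVP, add the median of the class and keep 1.9 kcal/mol as allowance; eight of ten or more of the counted steps lay inside. For this step the sum of 83.0 kcal/mol and the median is 80.0 kcal/mol; the barrier at ωB97M-V/def2-TZVP is 78.3 kcal/mol, 1.7 kcal/mol away, within the allowance; without the median the distance is 4.7 kcal/mol; the allowance is the longer of the span's two sides from the median, so a step beyond the end nearer the median can still lie within the allowance. This step is itself among the 82 steps counted.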